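Begin at the reactant end of the path, before any bond has started to change. The step as drawn is `C[C:5](C)=[C:3]=O.CC(Cl)=[C:1]=[O:2]>>C/C(Cl)=[C:1]1\[C:5](C)(C)[C:3](=O)[O:2]1`. On the left stand two molecules, `C[C:5](C)=[C:3]=O` and `CC(Cl)=[C:1]=[O:2]`, and on the right stands one, `C/C(Cl)=[C:1]1\[C:5](C)(C)[C:3](=O)[O:2]1`. As drawn, from left to right, this step is a [2+2] cycloaddition of two ketenes to a 4-alkylidene beta-lactone (the diketene type).

Take the partners in turn. In `C[C:5](C)=[C:3]=O` a chain of three heavy atoms runs from C5 through C3 to an unlabelled oxygen. C5 carries two methyl groups and is double-bonded to C3, and C3 is double-bonded to that oxygen. In `CC(Cl)=[C:1]=[O:2]` a chain of the same kind runs from an unlabelled carbon through C1 to O2. That unlabelled carbon carries one methyl group and one chlorine atom; it is double-bonded to C1, and C1 is double-bonded to O2. Each partner therefore has a middle carbon with two double bonds: C3 in one, C1 in the other.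

Now the bonds. Two bonds form between the partners. C5-C1 forms, joining the carbon with the two methyl groups to the middle carbon of the chlorine-bearing partner. C3-O2 forms, joining the middle carbon of the dimethyl partner to the oxygen of the chlorine-bearing partner. C5-C3 drops to a single bond, and C1-O2 drops to a single bond. No bond comes apart in this step as drawn.

Walk round the product: C1 to C5, C5 to C3, C3 to O2, and O2 back to C1. That is a four-membered ring of three carbons and one oxygen. C5 is now a ring carbon with four carbon neighbours: its two methyl groups, C1 and C3. C3 keeps its unlabelled oxygen as a carbonyl group and is bonded to O2, giving the ester link of the lactone. O2 carries no group of its own. C1 keeps its double bond to the carbon with the methyl group and the chlorine atom, and that double bond stands outside the ring. The chlorine atom is thus one atom away from C1, on the outer carbon.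

Counted from the complex of the two partners, the energies are electronic, at B3LYP-D3(BJ)/def2-SVP in the gas phase; how far a bond has come is measured by the share made of its change in Wiberg bond order from end to end of the path. The step has a barrier of 23.0 kcal/mol and a reaction energy of -31.7 kcal/mol. The saddle point has C5-C1 at 1.73 Å (bond order 0.64) and C3-O2 at 2.52 Å (bond order 0.10). There the two forming bonds have come 38% of their way on the mean; in its class, 251 steps computed alike, the median is 33% and eight of ten lie between 26% and 44%: this step lies inside that span. Of these steps the half with a reaction energy of -30.8 kcal/mol or under has its saddle points at a median of 28%, the other half at 39%: in this class the bonds have come less far at the saddle points of the more downhill steps; this step is of the more downhill half. Over 87 classes computed alike the classes' saddle points lie at a median of 27% in the most downhill third of the classes, by their median reaction energies (-107.9 kcal/mol to -31.5 kcal/mol), of 39% in the middle third and of 51% in the third at the uphill end (-9.5 kcal/mol to +39.7 kcal/mol); this step's class, at -30.8 kcal/mol, stands in the middle third; for related steps textbooks know this direction, the more downhill the earlier the saddle point, as the Hammond postulate. In 97 of every 100 steps of this step's class the bond that stands in C5-C1's place is further along at the saddle point than the one in C3-O2's, in 0 the other way round; in 3 the two are level or no call can be made; in this step C5-C1 is the further along. In this step's class the bonds have come within 11 points of the class's median in eight of ten or more of the steps: so much to allow for on a next step of the class; less far the more downhill that next step is.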